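`[CoH:4]<-1(<-[P:3](C)(C)C)(<-[C-]#[O+])(<-[CH2:5]=[CH:1]1[C@@H](CCC(=O)N1CCC(C(=O)OC)CC1)N)<-[C-]#[O+]`

The far end of the substrate stays the same on both sides of this step: a primary amine on the carbon beside C1, and a chain ending in the amide of a piperidine ring that carries a methyl ester. All the action sits at the other end, around the metal.

Here is the step: `[CoH:4]<-1(<-[P:3](C)(C)C)(<-[C-]#[O+])(<-[CH2:5]=[CH:1]1[C@@H](CCC(=O)N1CCC(C(=O)OC)CC1)N)<-[C-]#[O+]>>[Co:4](<-[P:3](C)(C)C)(<-[C-]#[O+])([CH2:5][CH2:1][C@H](N)CCC(=O)N1CCC(C(=O)OC)CC1)<-[C-]#[O+]`.

An arrow in the drawing marks a ligand atom that lends electrons to the metal, and arrows from neighbouring carbons stand together for one side-on hold. Reading it that way, Co4 holds H4 and the alkene C1-C5 side-on, and afterwards C5 is bonded to Co4 as an alkyl group. What happens here is a hydride shift from cobalt to the inner carbon of a bound alkene. In the starting complex Co4 carries trimethylphosphine and two carbon monoxide ligands. C1-H4 forms, and Co4-H4 and Co4-C1 pass into an agostic contact. Both energies and geometries are those of a neural network potential, OrbMol v2; OrbMol v2 imitates ωB97M-V/def2-TZVPD, and a small network taught at this level on like steps corrected both geometries and energies.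

The drawing leaves several things open. Does the alkene have to turn before the hydrogen can go? At the start the alkene is already lined up with the bond from Co4 to H4. Where does P3 sit relative to the moving hydrogen? At the start P3 stands beside H4 on Co4, and at the end it still stands beside H4. Does the metal let go of the new carbon-hydrogen bond? The drawing omits it, but at the end H4 and C1 are still held by Co4, an agostic contact. Which spin state applies? The complex was taken as a singlet at all three points. How many ligand arrangements went in? One arrangement of the ligands was computed. Did any other site get a turn? No other reactive group of the molecule was examined.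

Now the shape, starting with the moving hydrogen. At the top Co4-H4 stands at 1.50 Å; it is 1.47 Å at the outset and 1.74 Å at the finish. C1-H4 is 1.65 Å at the top and 1.17 Å at the finish. Next comes the carbon frame that receives it. Co4-C1 passes from 2.19 Å at the outset to 2.12 Å at the top and to 2.21 Å at the finish. C1-C5 reads 1.41 Å at the top, against 1.37 Å at the outset and 1.50 Å at the finish. At the top Co4-C5 is 2.05 Å, at the finish 1.95 Å. Last, the rest of the metal centre. At the top Co4-P3 reads 2.20 Å; it is 2.18 Å at the outset and 2.24 Å at the finish. The angle C5-Co4-H4 measures 89° at the top.

Then the energies. The measure is gas-phase electronic energy, from the starting minimum. The path crosses a saddle point 1.4 kcal/mol above the start. The path was traced from one initial conformer. The step ends 8.0 kcal/mol below its start. That gives 9.4 kcal/mol for the reverse step. In one direction, forward or back, the barrier is near the method's error. Keep one last caveat beside those figures. The electronic energies contain no zero-point energy, while a hydrogen moves in this step.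

The calculation did not choose which carbon ends on cobalt; the drawing set it.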